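A: Start with the drawn reactant, `N/[C:6](=[N:3]/[C:5]#[CH:9])[CH3:4]`. C6 carries an amino group, the methyl carbon C4 and a double bond to N3. N3 is joined to C5, and C5 is triply bonded to the terminal carbon C9, which bears its own hydrogen.

B: And the product?

A: `N[C:6]([N:3]=[C:5]=[CH2:9])=[CH2:4]`. H4 has left the methyl group and sits on C9. So C4-H4 breaks and C9-H4 forms. In the drawing C4-C6 rises to a double bond, while C6-N3 drops to a single bond. N3-C5 rises to a double bond, and the triple bond between C5 and C9 is drawn as a double bond in the product.

B: Count the atoms that take part.

A: H4, C4, C6, N3, C5, C9. At the transition state the reacting atoms form a ring of six.

B: What would one say from the structures alone?

A: A forecaster who saw no number reasoned that the hydrogen is passed across the ring while the multiple bonds shift. It reasoned that this is one pericyclic shift with a single saddle point, so the path should run in one stage.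

B: And the place of the saddle point?

A: The forecaster thought that reactant and product should be close in energy, so the transition state was expected to be central.

B: The sequence of the two bonds to hydrogen?

A: The forecaster argued that the hydrogen would have to move away from C4 to come within bonding distance of C9, so the donor bond was expected to change before the acceptor bond.

B: The height?

A: The forecaster judged the methyl bond to hydrogen to be strong and not especially activated. It thought that the amino group and a willing alkyne terminus would help, and it committed to a value on those grounds.

B: Then walk the path. Conventions, please.

A: On energies, what follows is electronic energy at B3LYP-D3(BJ)/def2-SVP in the gas phase wherever nothing else is named, with each barrier counted from the minimum at the reactant end of the path. As for the bonds, bond orders are Wiberg bond orders in the IAO basis.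

B: Where does H4 stand at the start of the stretch?

A: Look at its two distances: 1% into the stretch of the path in which the bonds change, the electronic energy at B3LYP-D3(BJ)/def2-SVP in the gas phase stands at 20.0 kcal/mol above the minimum at the reactant end of the path; C9-H4 is 1.99 Å long (bond order 0.04), C4-H4 is 1.10 Å long (0.89).

B: How high is the top?

A: The calculation gives a barrier of 48.1 kcal/mol in electronic energy above the minimum at the reactant end of the path at B3LYP-D3(BJ)/def2-SVP in the gas phase. A single point on the same geometry gives a barrier of 51.8 kcal/mol in electronic energy above the minimum at the reactant end of the path at ωB97M-V/def2-TZVP//B3LYP-D3(BJ)/def2-SVP in the gas phase.

B: So the number from the structures?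

A: The blind forecast of 33.0 kcal/mol for the barrier in electronic energy above the minimum at the reactant end of the path at B3LYP-D3(BJ)/def2-SVP in the gas phase lies 15.1 kcal/mol under the calculated value.

B: Where on the path is that top?

A: Regarding its place, the blind forecast that the transition state would be central holds: judged by how far the bond changes have come, the transition state is central.

B: Now the two bonds to H4. What is their sequence?

A: As to the sequence, the forecast that C4-H4 would change before C9-H4 along the path does not hold: along the path C4-H4 and C9-H4 change together.

B: Any pause in between?

A: On the shape of the path: the forecast that the path would run in one stage holds: along the path the bonds change in one stage.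

B: Finish at the product end. Where is H4 there?

A: Look again at both carbons that it has touched: 97% into the stretch of the path in which the bonds change, the electronic energy at B3LYP-D3(BJ)/def2-SVP in the gas phase stands at 32.3 kcal/mol above the minimum at the reactant end of the path; C9-H4 is 1.10 Å long (bond order 0.86), C4-H4 is 2.40 Å long (0.04).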